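How close can somebody come to this transition state with nothing but the structures to go on?

Let us take it slowly. The forecaster could see the structures, the bonds that change, the level and the medium, but it could see no number from the calculation. What lay in front of it was this reaction: `COC(=O)C[c:7]1[n:9][n:5][cH:8][n:4][n:6]1.C[C:3]#[CH:11]>>COC(=O)C[C@:7]12[N:9]=[N:5][C@H:8]([N:4]=[N:6]1)[CH:11]=[C:3]2C`. As drawn, from left to right, this step is a Diels-Alder reaction of an azine with an alkyne. Partner A is `COC(=O)C[c:7]1[n:9][n:5][cH:8][n:4][n:6]1`, which bears N4, N5, N6, C7, C8 and N9, and partner B is `[CH:11]#[C:3]C`, which bears C3 and C11.

Read the drawing atom by atom. C7 carries the methylene arm with the ester group, and C8 carries a hydrogen. In partner B, C3 carries the methyl group and C11 carries a hydrogen. Two bonds form, C7-C3 and C8-C11. N9-N5 and N6-N4 rise to double bonds in the product, and C3-C11 goes from triple to double.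

Now the reasoning from those structures. The forecaster reasoned that partner B would push electrons into a low-lying empty orbital of partner A. It thought that the methyl group on C3 would push density toward C11. It expected the hydrogen-bearing C8 to be the more electron-deficient ring carbon. It therefore expected C8-C11 to be the shorter of the two forming bonds and C7-C3 to be the longer one. The forecaster reasoned that the step would be strongly downhill, so the transition state should be early. For the barrier, it judged that an ordinary alkyne would be a sluggish partner. It thought the methyl group would help only a little, and it thought the alkyl arm on partner A would work slightly against the reaction. The forecaster inferred a single figure for the barrier from that balance.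

Now to the calculation. It locates a saddle point with a single imaginary frequency of 484i cm-1, and the path has a single stage. Start with the bond between the two substituted carbons: the optimised structure has C7-C3 at 2.42 Å at the transition state. The forecast of 2.35 Å for C7-C3 came out 0.07 Å too short, which counts as a hit. The other new bond has C8-C11 at 2.03 Å. The forecast of 2.20 Å for C8-C11 came out 0.17 Å too long. For scale, the product has C7-C3 at 1.50 Å at the product end of the path and C8-C11 at 1.49 Å.

One definition is needed for the next question: by bond order is meant the Wiberg bond order in the IAO basis, by charge the IAO charge, at B3LYP-D3(BJ)/def2-SVP. How far have the bonds come at the saddle point? Inside the ring of partner A, the pairs of nitrogens show a bond order of 1.59 for N6-N4 at the transition state and a bond order of 1.58 for N9-N5. The old triple bond of partner B stands at a bond order of 2.46 for C3-C11. For the new bonds, the bond order of C7-C3 at the transition state, 0.24, is smaller than that of C8-C11, 0.40. C7-C3 has covered 23% of the way to its product bond order at the transition state, and C8-C11 has covered 38% of the way to its product bond order. On average the two forming bonds stand at 31% of their change in bond order. The calculation also assigns a synchronicity of 0.76 at the transition state. The blind forecast that the transition state would be early holds: the transition state is early.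

That leaves the energies, and they need a convention: unless the sentence names something else, read every energy as electronic energy at M06-2X/def2-TZVP on geometries from B3LYP-D3(BJ)/def2-SVP in the gas phase and every barrier as measured from the separated molecules. The step as a whole comes to a reaction energy of -36.3 kcal/mol at M06-2X/def2-TZVP//B3LYP-D3(BJ)/def2-SVP in the gas phase, in electronic energy, between the separate, relaxed molecules of the two sides. Then comes the price of bending the two partners into their saddle-point shapes. The electronic distortion energy of partner A at B3LYP-D3(BJ)/def2-SVP in the gas phase, 21.0 kcal/mol, is larger than that of partner B, 11.7 kcal/mol. Against that price stands an electronic interaction energy of -19.7 kcal/mol between the two distorted partners at the transition state at B3LYP-D3(BJ)/def2-SVP in the gas phase. Finally, the height of the climb. On the geometries optimised at B3LYP-D3(BJ)/def2-SVP, the saddle point's and those of the minima on both sides, the barrier in electronic energy above the separated molecules in the gas phase comes to 13.1 kcal/mol at B3LYP-D3(BJ)/def2-SVP, 20.8 kcal/mol at B3LYP/6-31G(d), 10.4 kcal/mol at PBE0-D3(BJ)/def2-SVP, 18.9 kcal/mol at ωB97X-D/6-311+G(d,p) and 18.9 kcal/mol at M06-2X/def2-TZVP. The blind forecast of 21.0 kcal/mol for the barrier in electronic energy above the separated molecules at M06-2X/def2-TZVP//B3LYP-D3(BJ)/def2-SVP in the gas phase came out 2.1 kcal/mol too high.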